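Let us put the two rings on the board, `O=[S@@:8]1[CH2:9][CH:7]=[CH:5][CH2:2][O:1]1` and `O=[S@@:8]1[CH2:9][C:7](c2ccc(Br)cc2)=[CH:5][CH2:2][O:1]1`, and read them before anything else. Each is a ring of six atoms: O1, S8, C9, C7, C5 and C2, with a second oxygen on S8 outside the ring. The one carbon-carbon double bond of the ring joins C7 and C5. The two members differ at C7: hydrogen in one, 4-bromophenyl in the other.

Now the bonds. C9-S8 breaks and C2-O1 breaks, and the ring falls apart into sulfur dioxide and a diene. C9-C7 rises to a double bond, C5-C2 rises to a double bond, C7-C5 drops to a single bond, and O1-S8 rises to a double bond. The group on C7 therefore sits on neither breaking bond, and it stands next to C9, the carbon that loses sulfur.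

What would we say from the drawing alone? The forecaster reasoned that the aryl ring on C7 would conjugate with the diene taking shape. It reasoned that the bromine would be a weak perturbation and that the ring itself would count. The forecaster expected the 4-bromophenyl member to have the lower barrier. The forecaster judged that the gap would stay restrained, since the group would stand on neither breaking bond.

Before any energy, our convention: energies are given in electronic energy at ωB97M-V/def2-TZVP//B3LYP-D3(BJ)/def2-SVP in the gas phase, unless something else is named, and a barrier is counted from the reactant at its lowest located minimum. Each member's transition state is the exo one; the endo paths are not compared here. The blind forecast that the 4-bromophenyl member would have the lower barrier holds: the barrier in electronic energy above the reactant at its lowest located minimum at ωB97M-V/def2-TZVP//B3LYP-D3(BJ)/def2-SVP in the gas phase for the hydrogen member, 27.0 kcal/mol, is higher than that for the 4-bromophenyl member, 25.5 kcal/mol. And the size of the gap: the blind forecast of 2.0 kcal/mol for the gap by which the 4-bromophenyl member would lie below the other, both barriers taken in electronic energy above the reactant at its lowest located minimum at ωB97M-V/def2-TZVP//B3LYP-D3(BJ)/def2-SVP in the gas phase, came out 0.5 kcal/mol too large, which counts as a hit. Stepping from the hydrogen member to the 4-bromophenyl member, the barrier in electronic energy above the reactant at its lowest located minimum at ωB97M-V/def2-TZVP//B3LYP-D3(BJ)/def2-SVP in the gas phase of the 4-bromophenyl member lies 1.5 kcal/mol below that of the hydrogen member.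

Let us look at the saddle points, with one more convention in hand: by bond order is meant the Wiberg bond order in the IAO basis, by charge the IAO charge, at B3LYP-D3(BJ)/def2-SVP. The group stands next to C9. The bond to ask about now is C9-S8. C9-S8 at the transition state of the hydrogen member, 2.35 Å, is longer than that bond at the transition state of the 4-bromophenyl member, 2.28 Å. We move to the other end of the carbon chain, where C2 holds O1. C2-O1 at the transition state of the hydrogen member, 1.95 Å, is shorter than that bond at the transition state of the 4-bromophenyl member, 1.99 Å. Within the hydrogen member we can set the two breaking bonds beside each other. At the transition state of the hydrogen member, C2-O1 and C9-S8 are about equally far along.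

Where on the path do these saddle points sit? The transition state is central in both members. What about the atoms that carry the breaking bonds? The two members are about the same in the charge on C9, the charge on C2, the charge on O1 and the charge on S8, all at the transition state. And where does the step end, once sulfur dioxide and the diene have separated? The reaction energy in electronic energy between the separate, relaxed molecules of the two sides at ωB97M-V/def2-TZVP//B3LYP-D3(BJ)/def2-SVP in the gas phase for the hydrogen member, 8.8 kcal/mol, is lower than that for the 4-bromophenyl member, 9.9 kcal/mol. How do the two barriers stand at the geometry's own level? The barrier in electronic energy above the reactant at its lowest located minimum at B3LYP-D3(BJ)/def2-SVP in the gas phase for the hydrogen member, 21.2 kcal/mol, and that for the 4-bromophenyl member, 20.7 kcal/mol, are about the same.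

Does the C9-S8 distance at the transition state go along with the barrier here?

In this pair the lower barrier in electronic energy above the reactant at its lowest located minimum at ωB97M-V/def2-TZVP//B3LYP-D3(BJ)/def2-SVP in the gas phase goes with the shorter C9-S8 distance at the transition state.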